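`O=c1o[cH:9][cH:8][cH:6][cH:2]1.c1ccc([CH:7]=[CH2:3])nc1>>O=C1O[C@H:9]2[CH:8]=[CH:6][C@@H:2]1[C@H:7](c1ccccn1)[CH2:3]2`

`O=c1o[cH:9][cH:8][cH:6][cH:2]1.C1CC1[CH:7]=[CH2:3]>>O=C1O[C@@H:9]2[CH:8]=[CH:6][C@H:2]1[C@@H:7](C1CC1)[CH2:3]2`

The two reactions drawn here belong to one class: read from left to right, each is a Diels-Alder reaction of a 2-pyrone with an alkene.

The 2-pyridyl member and the cyclopropyl member differ at a single position: the group on C7 of the alkene. In the 2-pyridyl member, that group is a pyridine ring attached through the carbon next to its nitrogen. In the cyclopropyl member, it is a three-membered carbon ring attached through one of its ring carbons. Both alkenes meet the same partner, the pyrone, a six-membered unsaturated lactone. Its ring holds one oxygen, a carbonyl carbon next to that oxygen, and four further carbons in the sequence C2, C6, C8, C9, with C2 bonded to the carbonyl carbon and C9 to the ring oxygen. These four carbons make up the diene, and C2 and C9 are its ends. The alkene consists of C7, which carries the group, and C3, a methylene end. In both members, two bonds form, C2-C7 and C9-C3, and none breaks as drawn. C2-C6, C8-C9 and C7-C3 each drop to a single bond, and C6-C8 rises to a double bond. The changed group thus stands on an atom that gains a bond, C7. Each product is a bridged bicyclic lactone in which C2 and C9 are the bridgeheads, linked through the lactone unit, through C6 and C8, and through C7 and C3.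

A gap is called only where it is larger than 1.0 kcal/mol; either member's barrier starts from the separated molecules; the barriers are told in electronic energy, in the gas phase; each structure is the one optimised at B3LYP-D3(BJ)/def2-SVP, whatever the level of its energy.

The barriers at B3LYP-D3(BJ)/def2-SVP are 12.1 kcal/mol for the 2-pyridyl member and 16.4 kcal/mol for the cyclopropyl member: the two lie 4.3 kcal/mol apart, and the 2-pyridyl member has the lower barrier.

At B3LYP-D3(BJ)/def2-TZVP the barrier is 15.8 kcal/mol for the 2-pyridyl member and 19.9 kcal/mol for the cyclopropyl member: the 2-pyridyl member has the lower one, by 4.1 kcal/mol.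

The barriers move by +3.7 kcal/mol for the 2-pyridyl member and by +3.5 kcal/mol for the cyclopropyl member between B3LYP-D3(BJ)/def2-SVP and B3LYP-D3(BJ)/def2-TZVP; the gap between the two, counted as the cyclopropyl member's barrier less the 2-pyridyl member's, changes from +4.3 kcal/mol to +4.1 kcal/mol, by 0.2 kcal/mol.

Among 178 counted pairs that 125 reactions of the class form, barriers move by 4.0 kcal/mol in the median, gaps by 0.4 kcal/mol, each taken without its sign; in eight of ten pairs the gap moves by 0.9 kcal/mol at most; among the 128 pairs with a called gap at B3LYP-D3(BJ)/def2-SVP the order is the same at B3LYP-D3(BJ)/def2-TZVP for 116, the other way round for 1 and too close to call for 11; this pair is among those counted.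

When a further pair of the class is taken up, take the gap at B3LYP-D3(BJ)/def2-SVP as the estimate of the gap at B3LYP-D3(BJ)/def2-TZVP, usually to within 0.9 kcal/mol; the barriers themselves move at least twice as far: 4.0 kcal/mol in the median against 0.4 kcal/mol; none of these numbers says how accurate either level is.

The gap of this pair moves by 0.2 kcal/mol, which lies within the 0.9 kcal/mol of eight in ten; the pair's order holds: the 2-pyridyl member has the lower barrier at B3LYP-D3(BJ)/def2-SVP and at B3LYP-D3(BJ)/def2-TZVP.

How often such an estimate holds was counted on some computed cases of the class; for further cases it may hold less often.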